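`C/[N+:1]([CH2-:7])=[CH:2]/c1ccc(F)cc1.CS[C:4]#[CH:8]`

Bonds to make: C2-C8 and C7-C4, two new carbon-carbon bonds, in this step: `C/[N+:1]([CH2-:7])=[CH:2]/c1ccc(F)cc1.CS[C:4]#[CH:8]>>CS[C:4]1=[CH:8][C@@H:2](c2ccc(F)cc2)[N:1](C)[CH2:7]1`. As drawn, from left to right, this step is a 1,3-dipolar cycloaddition of an azomethine ylide to an alkyne.

Left side to start with. The ylide is a chain of three atoms, C7, N1 and C2. N1 carries the formal positive charge and a methyl group. C7 is a methylene end with the formal negative charge on it. C2 is joined to N1 by a double bond and carries one hydrogen and a para-fluorophenyl group. In the alkyne partner, C4 and C8 are joined by a triple bond. C4 carries a sulfur atom with a methyl group on it, and C8 is the terminal carbon with its hydrogen.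

Right side: one neutral molecule, with a five-membered ring made of N1, C2, C8, C4 and C7. The new bond C2-C8 links the aryl-bearing carbon of the ylide to the hydrogen-bearing carbon of the alkyne. The new bond C7-C4 links the methylene end to the sulfur-bearing carbon. As drawn, no bond is gone outright. C2-N1 drops to a single bond. C4-C8 is drawn triple on the left and double on the right, and it is the one double bond of the ring. C2 now carries N1, C8, a hydrogen and the aryl group, and it is a stereocentre, drawn with one configuration. N1 is a neutral nitrogen bearing its methyl group, C2 and C7, and both formal charges are gone.

One set of geometries, optimised at B3LYP-D3(BJ)/def2-SVP, serves both levels; a reaction energy is the difference between the separate, relaxed molecules of the two sides; the energies are electronic, in the gas phase. For this step the calculation gives a reaction energy of -84.5 kcal/mol at B3LYP-D3(BJ)/def2-SVP and of -88.6 kcal/mol at ωB97M-V/def2-TZVP: a shift of -4.1 kcal/mol. Within the class, over 482 counted steps, the median shift is -3.8 kcal/mol and eight of ten fall between -5.5 kcal/mol and -1.4 kcal/mol; this step is among those counted and lies inside that span. Given a further step of the class, the reaction energy at ωB97M-V/def2-TZVP is estimated as the one at B3LYP-D3(BJ)/def2-SVP less 3.8 kcal/mol, usually to within 2.4 kcal/mol, as far as that span reaches from the median; the margin is on the shift between the two levels alone, not on how accurate either level is. On this step: -84.5 kcal/mol less 3.8 kcal/mol gives -88.3 kcal/mol, where ωB97M-V/def2-TZVP gives -88.6 kcal/mol, a gap of 0.3 kcal/mol, inside the margin.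

How often such an estimate holds was counted on some computed cases of the class; for further cases it may hold less often.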